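`[cH:10]1[cH:8][cH:1][n:11][n:3][cH:4]1.O=[N+]([O-])/[CH:7]=[CH:2]/C(F)(F)F`

Which bonds have to be made and which broken, around C1, C7, C4 and C2, in `[cH:10]1[cH:8][cH:1][n:11][n:3][cH:4]1.O=[N+]([O-])/[CH:7]=[CH:2]/C(F)(F)F>>O=[N+]([O-])[C@H:7]1[C@H:1]2[CH:8]=[CH:10][C@H:4]([N:3]=[N:11]2)[C@@H:2]1C(F)(F)F`? As drawn, from left to right, this step is a Diels-Alder reaction of an azine with an alkene.

What are the two molecules on the left? One is pyridazine, a six-membered ring of four carbons and two adjacent nitrogens, running C10, C8, C1, N11, N3, C4. The other is an open-chain alkene, drawn trans, with the double bond C7-C2.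

What is the molecule on the right? It is a single bicyclic adduct. C1 and C4 are its bridgeheads, linked by three bridges of two atoms each: C8 and C10, N11 and N3, C7 and C2. Its drawing fixes the configuration at C1, C2, C4 and C7.

Which bonds are new? Two bonds form: C1-C7 joins the ring carbon beside N11 to the alkene carbon C7, and C4-C2 joins the ring carbon beside N3 to the alkene carbon C2.

Which bonds are gone? No pair of bonded atoms is parted. The drawing changes bond types instead: C7-C2 drops to a single bond, as do C8-C1, C10-C4, C1-N11 and N3-C4, while C10-C8 and N11-N3 each rise to a double bond.

What sits at the reacting atoms? C7 carries a nitro group, with its formal charges on nitrogen and oxygen, and one hydrogen. C2 carries a trifluoromethyl group and one hydrogen. C1 and C4 each carry one hydrogen.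

Both levels are run on one set of geometries, from B3LYP-D3(BJ)/def2-SVP; all energies are electronic energies in the gas phase; each reaction energy is taken between the separate, relaxed molecules of the two sides. At B3LYP/def2-SVP this step's reaction energy is -3.4 kcal/mol; at B3LYP-D3(BJ)/def2-SVP it is -13.5 kcal/mol: a shift of -10.1 kcal/mol. Within the class, over 586 counted steps, the median shift is -10.4 kcal/mol and eight of ten fall between -12.3 kcal/mol and -8.6 kcal/mol; among those counted, this step lies inside that span. For a further step in this class, the class's rule gives its reaction energy at B3LYP-D3(BJ)/def2-SVP as the one at B3LYP/def2-SVP less 10.4 kcal/mol, usually to within 1.9 kcal/mol, that span's farthest reach from its median; that margin is on the change of level alone. For this step the rule yields -3.4 kcal/mol less 10.4 kcal/mol, that is -13.8 kcal/mol; the value computed at B3LYP-D3(BJ)/def2-SVP is -13.5 kcal/mol; the difference, 0.3 kcal/mol, is inside the margin.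

How often such an estimate holds was counted on some computed cases of the class; for further cases it may hold less often.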